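`CC(=O)/[CH:9]=[CH:5]/[CH:6]=[CH2:7].C1CC([CH:1]=[O:4])C1`

If the group on C1 of the aldehyde is cyclobutyl in the place of 2-chlorophenyl, what happens to the barrier of this ring closure, and which new bond shows the difference at the transition state?

Let us begin with the drawing. The cyclobutyl reaction is `CC(=O)/[CH:9]=[CH:5]/[CH:6]=[CH2:7].C1CC([CH:1]=[O:4])C1>>CC(=O)[C@@H:9]1[CH:5]=[CH:6][CH2:7][C@H:1](C2CCC2)[O:4]1`. Read the labels along the diene chain: C7, C6, C5, C9, with an acetyl group on C9. The aldehyde brings C1 and O4. Two bonds form, C7-C1 and C9-O4, and the product carries a ring of six atoms with O4 in it. C6-C5 rises to a double bond, and C7-C6, C5-C9 and C1-O4 drop to single bonds. The 2-chlorophenyl reaction starts from the same diene, with `[O:4]=[CH:1]c1ccccc1Cl` as its aldehyde. The one thing that differs is the group on C1, and C1 gains a bond in this reaction: the change sits right on a reacting atom.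

Four questions are open. How high is the barrier in each member? What happens at C7-C1, the bond that ends on C1? What happens at C9-O4, the bond that ends on O4, the atom next to C1? Where does each reaction end?

Take the energies now: energies are given in electronic energy at ωB97M-V/def2-TZVP//B3LYP-D3(BJ)/def2-SVP in the gas phase and a barrier is counted from the separated molecules, unless something else is named. In the calculation, from the 2-chlorophenyl member to the cyclobutyl member the barrier in electronic energy above the separated molecules at ωB97M-V/def2-TZVP//B3LYP-D3(BJ)/def2-SVP in the gas phase goes up by 2.3 kcal/mol, from 22.6 kcal/mol to 24.9 kcal/mol.

Turn to the transition states, beginning from the bond that ends on C1. The optimised cyclobutyl structure has 1.97 Å for C7-C1 and 2.07 Å for C9-O4 at the transition state of the cyclobutyl member. The 2-chlorophenyl saddle point has 1.99 Å for C7-C1 and 2.01 Å for C9-O4 at the transition state of the 2-chlorophenyl member. For the progress of each bond, the bond orders are of Wiberg's kind, in the IAO basis, at B3LYP-D3(BJ)/def2-SVP. Side by side, the two members are about the same in the C7-C1 distance and the mean share of their change in bond order that the two forming bonds have made, all at the transition state.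

Now C9-O4, the bond at the atom next to C1: in the calculation, C9-O4 at the transition state of the 2-chlorophenyl member, 2.01 Å, is shorter than that bond at the transition state of the cyclobutyl member, 2.07 Å. Within the cyclobutyl member, at the transition state of the cyclobutyl member, C9-O4 is less advanced than C7-C1. How evenly do the two new bonds grow? On that score, the synchronicity at the transition state of the 2-chlorophenyl member, 0.87, is larger than that at the transition state of the cyclobutyl member, 0.81. Where on the path does the saddle point stand? The transition state is central in both members.

And the end of the step? As computed, the reaction energy in electronic energy between the separate, relaxed molecules of the two sides at ωB97M-V/def2-TZVP//B3LYP-D3(BJ)/def2-SVP in the gas phase for the 2-chlorophenyl member, -22.9 kcal/mol, is higher than that for the cyclobutyl member, -27.0 kcal/mol.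

Does the barrier go along with the C9-O4 distance at the transition state?

In this pair the lower barrier in electronic energy above the separated molecules at ωB97M-V/def2-TZVP//B3LYP-D3(BJ)/def2-SVP in the gas phase goes with the shorter C9-O4 distance at the transition state.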